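Which groups sit on the reacting atoms of `OC[C:8](CCCC/[CH:9]=[CH:4]/[CH:6]=[CH2:3])=[CH2:2]>>OC[C@:8]12CCCC[C@H:9]1[CH:4]=[CH:6][CH2:3][CH2:2]2`? C8 carries a hydroxymethyl group and the four-carbon chain that runs to C9. C2 and C3 are methylene ends, while C4, C6 and C9 each bear one hydrogen. C3, C6, C4 and C9 make up the diene, and C2 and C8 the alkene.

Which bonds must change? C3-C2 and C9-C8 form. C6-C4 rises to a double bond, while C3-C6, C4-C9 and C2-C8 each drop to a single bond. The product as drawn holds two fused six-membered rings.

As drawn, from left to right, this step is an intramolecular Diels-Alder reaction.

The saddle point has a cis ring fusion.

How high should the climb be? The forecaster reasoned that neither diene nor alkene was electronically activated. It expected the tether to lower the barrier somewhat by keeping the ends preorganized. The forecaster argued that building a quaternary centre at C8 would raise it. It thought that the hydroxymethyl group and the short tether would raise it further. The forecaster reasoned that trading two pi bonds for two sigma bonds should be strongly exothermic. It expected the cis-fused frame and the lost diene conjugation to offset some of that.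

What has to be settled before any number can mean something? The convention does. Unless the sentence names something else, read every energy as electronic energy at ωB97M-V/def2-TZVP on geometries from B3LYP-D3(BJ)/def2-SVP in the gas phase and every barrier as measured from the reactant at its lowest located minimum.

So how high is the saddle point? The calculation finds a 32.9 kcal/mol barrier above the reactant at its lowest located minimum, in electronic energy at ωB97M-V/def2-TZVP//B3LYP-D3(BJ)/def2-SVP in the gas phase. The blind forecast of 27.0 kcal/mol for the barrier in electronic energy above the reactant at its lowest located minimum at ωB97M-V/def2-TZVP//B3LYP-D3(BJ)/def2-SVP in the gas phase turned out 5.9 kcal/mol too low.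

Is that bare figure the whole answer? With zero-point energy, the step has a 34.2 kcal/mol barrier above the reactant at its lowest located minimum, in electronic energy with zero-point energy at ωB97M-V/def2-TZVP//B3LYP-D3(BJ)/def2-SVP in the gas phase. Going from electronic energy to electronic energy with zero-point energy at B3LYP-D3(BJ)/def2-SVP in the gas phase raises the barrier, counted from the reactant at its lowest located minimum, by 1.3 kcal/mol.

What does the enthalpy say? The enthalpy of activation is the heat content of the saddle point minus that of the reactant, with vibrational and thermal energy counted alongside the electronic energy. Here the step has a 32.6 kcal/mol barrier above the reactant at its lowest located minimum, in enthalpy at ωB97M-V/def2-TZVP//B3LYP-D3(BJ)/def2-SVP in the gas phase. Going from electronic energy to enthalpy at B3LYP-D3(BJ)/def2-SVP in the gas phase moves the barrier, counted from the reactant at its lowest located minimum, by 0.3 kcal/mol: the two values count as about the same.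

And free energy? The harmonic treatment yields a 38.2 kcal/mol barrier above the reactant at its lowest located minimum, in free energy (harmonic, 1 atm) at ωB97M-V/def2-TZVP//B3LYP-D3(BJ)/def2-SVP in the gas phase. Going from electronic energy to free energy (harmonic, 1 atm) at B3LYP-D3(BJ)/def2-SVP in the gas phase raises the barrier, counted from the reactant at its lowest located minimum, by 5.3 kcal/mol.

What of the low modes? Treated after Grimme, they yield a 36.8 kcal/mol barrier above the reactant at its lowest located minimum, in free energy (low modes after Grimme, 1 atm) at ωB97M-V/def2-TZVP//B3LYP-D3(BJ)/def2-SVP in the gas phase. Going from electronic energy to free energy (low modes after Grimme, 1 atm) at B3LYP-D3(BJ)/def2-SVP in the gas phase raises the barrier, counted from the reactant at its lowest located minimum, by 3.9 kcal/mol.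

Does the standard state need checking too? The two treatments then stand at a 38.2 kcal/mol barrier above the reactant at its lowest located minimum, in free energy (harmonic, 1 M) at ωB97M-V/def2-TZVP//B3LYP-D3(BJ)/def2-SVP in the gas phase and at a 36.8 kcal/mol barrier above the reactant at its lowest located minimum, in free energy (low modes after Grimme, 1 M) at ωB97M-V/def2-TZVP//B3LYP-D3(BJ)/def2-SVP in the gas phase.

From where is the count taken? The reactant end of the path is a starting point of its own, and from it the calculation has a 29.9 kcal/mol barrier above the minimum at the reactant end of the path, in electronic energy at ωB97M-V/def2-TZVP//B3LYP-D3(BJ)/def2-SVP in the gas phase.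

Where does the step lead? The step shows a -38.3 kcal/mol reaction energy between the minima at the two ends of the path, in electronic energy at B3LYP-D3(BJ)/def2-SVP in the gas phase. The path has a -41.6 kcal/mol reaction energy between the minima at the two ends of the path, in electronic energy at ωB97M-V/def2-TZVP//B3LYP-D3(BJ)/def2-SVP in the gas phase. Reactant and product have a -41.1 kcal/mol reaction energy between the reactant and the product, each at its lowest located minimum, in electronic energy at ωB97M-V/def2-TZVP//B3LYP-D3(BJ)/def2-SVP in the gas phase. The blind forecast of -33.0 kcal/mol for the reaction energy in electronic energy between the reactant and the product, each at its lowest located minimum at ωB97M-V/def2-TZVP//B3LYP-D3(BJ)/def2-SVP in the gas phase turned out 8.1 kcal/mol too high.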